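`O=[C:3]1[CH2:7][C@H:6]2O[C@@H:8]12`

The bonds at issue are C3-C7, C6-C8, C3-C8 and C7-C6, all labelled in `O=[C:3]1[CH2:7][C@H:6]2O[C@@H:8]12>>O=[C:3]=[CH:8]O[CH:6]=[CH2:7]`. Two carbon-carbon bonds break and two carbon-carbon single bonds become double bonds: this step and the other members of its class, steps that start from one molecule, taken from two public data sets and computed anew, share this pattern of bonds. Membership goes by the changing bonds and by which of them share an atom, not by what else the molecule bears; the largest member has 10 non-hydrogen atoms. The reactant is a fused bicyclic ketone with five ring atoms. C3, C7, C6 and C8 make up a four-membered carbon ring, and C3 is its carbonyl carbon. C7 is a methylene carbon lying between C3 and C6. C6 and C8 each bear one hydrogen and are the two stereocentres as drawn. The unlabelled ring oxygen bridges C6 and C8, which closes a three-membered epoxide ring on the edge it shares with the carbon ring. C8 is an epoxide carbon bonded directly to the carbonyl carbon, and C6 is an epoxide carbon bonded to the methylene carbon. C3-C7 breaks, and that parts the carbonyl carbon from the methylene carbon. C6-C8 breaks, and that opens the epoxide at the shared edge. C3-C8 rises to a double bond, and C3 becomes the central carbon of a ketene, double-bonded to both C8 and its oxygen. C7-C6 rises to a double bond, and C7 is now the methylene end of a vinyl group. The product is an open chain with no ring, and the former epoxide oxygen is an ether oxygen joining the vinyl carbon C6 to the ketene carbon C8. In this class one molecule passes through the saddle point; its barriers here are measured from the minimum at the reactant end of the path, at B3LYP-D3(BJ)/def2-SVP, on that level's own geometries and harmonic frequencies, the gas ideal at 1 atm, 298.15 K. Three terms lead from the electronic barrier to the free energy of activation: zero-point energy, thermal enthalpy, and minus the temperature times the entropy, each as a change. In electronic energy the barrier is 29.2 kcal/mol, in free energy 27.4 kcal/mol: this step's correction comes to -1.8 kcal/mol. One molecule keeps its translation and nearly all its rotation: the entropy term alone comes to -0.1 kcal/mol. Counted over 63 of the class's steps, the correction has a median of -3.3 kcal/mol; the middle four fifths reach from -5.0 kcal/mol to -1.7 kcal/mol; the step told here lies inside that range. On a further step of the class take 3.3 kcal/mol off the electronic barrier and keep a margin of 1.7 kcal/mol: that held in at least four of five counted steps. 29.2 kcal/mol less 3.3 kcal/mol leaves 25.9 kcal/mol; computed: 27.4 kcal/mol; the gap, 1.5 kcal/mol, lies inside the margin.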